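Which bonds have to change in the step `CC(C)C/[C:6](=[N:7]\C)[N:4]=[N+:2]=[N-:3]>>CC(C)C[c:6]1[n:7](C)[n:3][n:2][n:4]1`, and what barrier does the calculation find for it?

One bond has to be made, N7-N3, and none has to be broken. C6-N4 gains double-bond character, N7-C6 and N4-N2 drop to single bonds, and the order of N2-N3 changes as well.

Reading the reactant, `C/[N:7]=[C:6](\CC(C)C)[N:4]=[N+:2]=[N-:3]`, atom by atom shows where these bonds lie. The carbon C6 carries the isobutyl group. It is doubly bonded to N7, the imine nitrogen, which carries the methyl group, and it is singly bonded to N4. N4 opens the azide group, a chain of three nitrogens in the order N4, N2, N3. N2 bears the formal positive charge, and N3, the terminal nitrogen of the chain, bears the formal negative charge. The reactant is an open chain and has no ring.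

Now count along the chain from N7 through C6, N4 and N2 to N3. That run holds five atoms, so a bond between its two ends closes a five-membered ring. The new bond joins two nitrogens, the imine nitrogen and the terminal azide nitrogen.

The product, `CC(C)C[c:6]1[n:4][n:2][n:3][n:7]1C`, is a tetrazole, a five-membered ring of one carbon and four nitrogens. Its ring runs from C6 to N7, on to N3, N2 and N4, and back to C6. The methyl group stays on N7 and the isobutyl group stays on C6. The product is drawn with no formal charges. Nothing leaves and nothing is added: one molecule closes on itself, and reactant and product are isomers.

Each number in a solvent rests on single points at the gas-phase geometries, in electronic energy at B3LYP-D3(BJ)/def2-SVP, and is set against the gas phase; the barrier is counted from the minimum at the reactant end of the path; up to 0.5 kcal/mol counts as about the same. The calculation finds a barrier of 13.3 kcal/mol in the gas phase. For acetonitrile, the conductor-like model lowers the barrier by 1.0 kcal/mol; SMD lowers it by 1.6 kcal/mol. For toluene, the conductor-like model lowers the barrier by 0.5 kcal/mol; SMD lowers it by 1.0 kcal/mol: the first counts as about the same as in the gas phase. In the conductor-like model the barrier comes out about the same in acetonitrile and in toluene: 0.5 kcal/mol apart. By charge is meant the IAO charge. The labelled atoms are C6, N7, N4, N2 and N3, the ring atoms of the drawn product: at them N7-N3 forms, C6-N4 gains double-bond character, N7-C6 and N4-N2 drop to single bonds, and the order of N2-N3 changes. The labelled atoms bear 0.24 e less charge, whatever its sign, at the transition state than at the reactant end of the path. In every 100 steps computed alike whose labelled atoms bear over 0.10 e less charge, signs aside, at the transition state, acetonitrile in the conductor-like model lowers the barrier in 31, raises it in 33 and leaves it about the same in 36: this step belongs to the 31 with the lower barrier; in SMD acetonitrile lowers this step's barrier.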